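In `C=C/C=C/[c:9]1o[cH:5][cH:2][cH:8]1` the labelled carbons C9, C8, C2 and C5 stand in one ring with an oxygen atom. C9 and C5 both stand next to that oxygen; C9 also carries a butadienyl chain, while C5, C2 and C8 each carry one hydrogen. The partner `O=C[CH:3]=[CH2:6]` has a terminal methylene carbon, C6, joined by a double bond to C3, and C3 bears the aldehyde group. The product `C=C/C=C/[C@:9]12O[C@H:5]([CH:2]=[CH:8]1)[CH2:6][C@@H:3]2C=O` tells which bonds must change. C9-C3 forms and C5-C6 forms, so the carbon with the chain is joined to the carbon with the aldehyde group, and the methylene end goes to C5. Within the former ring, C9-C8 drops to a single bond and C2-C5 drops to a single bond, while C8-C2 rises to a double bond. C3-C6 drops to a single bond. The oxygen atom stays bonded to C9 and C5 and becomes a bridge in the bicyclic product; the butadienyl chain and the aldehyde group are drawn unchanged on both sides. At the saddle point the reacting atoms form a ring of six atoms, the arrangement is endo, and the aldehyde partner is s-cis. The saddle point and the minima on both sides were optimised at B3LYP-D3(BJ)/def2-SVP in the gas phase, and every other level is a single point on those structures. Two questions are open. How high is the barrier at the level of the geometries? How far does the number differ when another basis set or another functional is applied to the same structures? As a convention, energies are given in electronic energy at B3LYP-D3(BJ)/def2-SVP in the gas phase, unless something else is named, and a barrier is counted from the separated molecules. For the step itself the calculation finds a 10.7 kcal/mol barrier in electronic energy above the separated molecules at B3LYP-D3(BJ)/def2-SVP in the gas phase. The energy balance of the step is a reaction energy in electronic energy between the separate, relaxed molecules of the two sides at B3LYP-D3(BJ)/def2-SVP in the gas phase that comes to -1.4 kcal/mol. The second basis set comes next, and it yields a 14.1 kcal/mol barrier in electronic energy above the separated molecules at B3LYP-D3(BJ)/def2-TZVP//B3LYP-D3(BJ)/def2-SVP in the gas phase. Against the starting value, in electronic energy in the gas phase, the change from B3LYP-D3(BJ)/def2-SVP to B3LYP-D3(BJ)/def2-TZVP//B3LYP-D3(BJ)/def2-SVP raises the barrier, counted from the separated molecules, by 3.4 kcal/mol. The two sides are then separated by a reaction energy in electronic energy between the separate, relaxed molecules of the two sides at B3LYP-D3(BJ)/def2-TZVP//B3LYP-D3(BJ)/def2-SVP in the gas phase that comes to 3.5 kcal/mol. The remaining level returns a 14.2 kcal/mol barrier in electronic energy above the separated molecules at ωB97X-D/def2-SVP//B3LYP-D3(BJ)/def2-SVP in the gas phase. Here in electronic energy in the gas phase, the change from B3LYP-D3(BJ)/def2-SVP to ωB97X-D/def2-SVP//B3LYP-D3(BJ)/def2-SVP raises the barrier, counted from the separated molecules, by 3.5 kcal/mol. For the balance of the two sides the same single points give a reaction energy in electronic energy between the separate, relaxed molecules of the two sides at ωB97X-D/def2-SVP//B3LYP-D3(BJ)/def2-SVP in the gas phase that comes to -9.1 kcal/mol. Outside that comparison, for steps of this kind the more reliable ωB97M-V/def2-TZVP puts the reaction energy about 10 kcal/mol lower than B3LYP-D3(BJ)/def2-TZVP does, which would make it about -6 kcal/mol for this step. In electronic energy the step is therefore downhill, not uphill. ωB97M-V/def2-TZVP also gives this step a barrier of 17.0 kcal/mol.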